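Which way round does the difluoromethyl alkyne add to this nitrone, and how high is the barrier each way?

Good question, and the drawings answer part of it, so let us start there. One partner is `COc1cccc(/[CH:2]=[N+:1](/C)[O-:4])c1`. Its C2 carries a hydrogen and the meta-methoxyphenyl ring, and a double bond joins it to N1. N1 carries a methyl group and O4, with a positive formal charge on N1 and a negative one on O4. The other partner is `FC(F)[C:7]#[CH:9]`. Here C7 carries the difluoromethyl group, C9 carries a hydrogen, and a triple bond joins the two.

The two ends of the nitrone are C2 and O4, and each must bond to one alkyne carbon. That gives a fork with two branches. On the path with the substituted carbon at oxygen, drawn as `COc1cccc(/[CH:2]=[N+:1](/C)[O-:4])c1.FC(F)[C:7]#[CH:9]>>COc1cccc([C@H:2]2[N:1](C)[O:4][C:7](C(F)F)=[CH:9]2)c1`, C2-C9 forms and O4-C7 forms. On the path with the substituted carbon at carbon, drawn as `COc1cccc(/[CH:2]=[N+:1](/C)[O-:4])c1.FC(F)[C:7]#[CH:9]>>COc1cccc([C@@H:2]2[N:1](C)[O:4][CH:9]=[C:7]2C(F)F)c1`, C2-C7 forms and O4-C9 forms. Either way a ring of five atoms closes, holding C2, N1, O4 and the two former alkyne carbons, and C2-N1 drops to a single bond while C7-C9 drops to a double bond. What separates the two products is the place of the difluoromethyl group: beside the ring oxygen in one, beside the aryl-bearing ring carbon in the other.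

Now let a forecaster reason from these drawings alone. The forecaster reasoned that C2 with its aryl ring would seek the unsubstituted C9 and leave the small O4 to meet C7. It argued that the opposite pairing would force the aryl-bearing carbon and the difluoromethyl group together. The forecaster reasoned that the carbon-carbon bond would run ahead and that negative character would gather on the alkyne carbon bound for oxygen. The forecaster expected that the withdrawing difluoromethyl group on C7 would steady that charge and that C9 would offer no such help. The forecaster expected that the path with the substituted carbon at oxygen would have the lower barrier.

The setting, unless another is named: electronic energy, ωB97M-V/def2-TZVP//B3LYP-D3(BJ)/def2-SVP, the gas phase, with a barrier measured from the separated molecules. The blind forecast that the substituted carbon at oxygen path would have the lower barrier does not hold: the barrier in electronic energy above the separated molecules at ωB97M-V/def2-TZVP//B3LYP-D3(BJ)/def2-SVP in the gas phase on the substituted carbon at oxygen path, 10.9 kcal/mol, and that on the substituted carbon at carbon path, 11.1 kcal/mol, are about the same. Put as a gap, the barrier in electronic energy above the separated molecules at ωB97M-V/def2-TZVP//B3LYP-D3(BJ)/def2-SVP in the gas phase of the substituted carbon at carbon path and that of the substituted carbon at oxygen path lie 0.2 kcal/mol apart, which counts as about the same. The substituted carbon at oxygen path and the substituted carbon at carbon path lie too close to name a winner.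

You will want to know what the two transition states look like, and the ring of five reacting atoms is common to both. Charges are IAO charges and bond orders are Wiberg bond orders in the IAO basis, at B3LYP-D3(BJ)/def2-SVP. The transition state is early in both paths. The two paths are about the same in the mean share of their change in bond order that the two forming bonds have made, the charge on C2, the charge on O4 and the synchronicity, all at the transition state. Take the forming bonds of the second path next. At the transition state of the substituted carbon at carbon path, O4-C9 and C2-C7 are about equally far along.

Now look at the two alkyne carbons, one path at a time. The calculation shows C9 with a charge of -0.23 e at the transition state of the substituted carbon at oxygen path and C7 with a charge of -0.02 e. The rival path has C7 with a charge of -0.15 e at the transition state of the substituted carbon at carbon path and C9 with a charge of -0.11 e. The forecast that negative character would gather on the alkyne carbon bound for oxygen does not hold: on neither path is that carbon the more negative of the two.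

Now turn to the products of the two paths. The reaction energy in electronic energy between the separate, relaxed molecules of the two sides at ωB97M-V/def2-TZVP//B3LYP-D3(BJ)/def2-SVP in the gas phase on the substituted carbon at oxygen path, -49.4 kcal/mol, is higher than that on the substituted carbon at carbon path, -51.8 kcal/mol.

There is a second pair of barrier values to set beside the first. The barrier in electronic energy above the separated molecules at B3LYP-D3(BJ)/def2-SVP in the gas phase on the substituted carbon at oxygen path, 6.2 kcal/mol, and that on the substituted carbon at carbon path, 6.8 kcal/mol, are about the same.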